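A forecaster saw the structures of this step, the bonds that change, the level, the medium and the question, and it saw no number of the calculation. The step is drawn as `CC[C:2]#[N+:5][N-:1]C.FC(F)[C:7]#[CH:3]>>CC[c:2]1[n:5][n:1](C)[cH:3][c:7]1C(F)F`. The step drawn here, read from left to right, is a 1,3-dipolar cycloaddition of a nitrile imine to an alkyne. Partner A is `CC[C:2]#[N+:5][N-:1]C`, which bears N1, C2 and N5, and partner B is `[CH:3]#[C:7]C(F)F`, which bears C3 and C7.

In partner A a chain runs from C2 through N5 to N1. C2 bears an ethyl group, N1 bears a methyl group, N5 has a formal positive charge and N1 a formal negative charge. In partner B, C3 bears a hydrogen and C7 bears the difluoromethyl group. Two bonds form, C2-C7 and N1-C3. The product is a five-membered ring, and read around it the atoms run C2, N5, N1, C3, C7. The ethyl group stays on C2, the methyl group on N1 and the difluoromethyl group on C7.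

From these structures the forecaster reasoned toward three things: the height of the barrier, the two forming distances and the place of the saddle point on the path. It reasoned that the difluoromethyl group would lower the orbitals of the alkyne. That change should strengthen the interaction of the alkyne with the nitrogen end of the dipole. The forecaster thought the frontier-orbital gap between the partners would be small. The forecaster judged the dipole reactive and the alkyne activated, and it expected a low barrier above the separated molecules. The forecaster reasoned that closing the new ring should release a large amount of energy, so the transition state should lie early. An early transition state would have long forming bonds. The two forming bonds were expected to be unequal. The forecaster reasoned that C2 would have the larger orbital coefficient, so C2-C7 should be the shorter contact. It argued that carbon-carbon bonds should form at long distances with substantial overlap. N1-C3 was expected to lag, at the longer distance of the two.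

The calculation now takes over. The optimised saddle point carries a single imaginary frequency of 276i cm-1, and the reacting atoms form a ring of five atoms there. C2-C7 makes up 50% of the stretching of the two forming bonds in the imaginary mode, and N1-C3 makes up 50% of the stretching of the two forming bonds in the imaginary mode. The path runs in one stage, and along the path N1-C3 and C2-C7 change together.

Across the carbon-carbon gap, the optimised structure has a C2-C7 distance of 2.44 Å at the transition state. The forecast of 2.25 Å for C2-C7 was 0.19 Å too short. The nitrogen-carbon gap shows an N1-C3 distance of 2.36 Å. The forecast of 2.45 Å for N1-C3 was 0.09 Å too long, which counts as a hit. The guess that C2-C7 would be the shorter contact and N1-C3 the longer did not hold. In the finished ring the same pairs stand at a C2-C7 distance of 1.43 Å at the product end of the path and an N1-C3 distance of 1.36 Å.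

How far have the bonds come at the saddle point? For this question, by bond order is meant the Wiberg bond order in the IAO basis, by charge the IAO charge, at B3LYP-D3(BJ)/def2-SVP. The new bonds show a C2-C7 bond order of 0.18 at the transition state and an N1-C3 bond order of 0.20. Inside the partners, the same structure has an N5-N1 bond order of 1.46, a C2-N5 bond order of 2.12 and a C7-C3 bond order of 2.64. C2-C7 has covered 14% of the way to its product bond order, and N1-C3 has covered 15% of the way to its product bond order. N1-C3 and C2-C7 are about equally far along at the transition state. On average the two forming bonds stand at 14% of their change in bond order at the transition state. The blind forecast that the transition state would be early holds: the saddle point is early.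

The charges on the atoms that bond are the next question. On partner A, the calculation has -0.28 e on N1 at the reactant end of the path, set beside -0.21 e on N1 at the transition state. The other terminus of that partner carries -0.06 e on C2 at the reactant end of the path, set beside 0.02 e on C2 at the transition state. Partner B has -0.08 e on C7 at the reactant end of the path, set beside -0.12 e on C7 at the transition state. Its terminal carbon has -0.15 e on C3 at the reactant end of the path, set beside -0.17 e on C3 at the transition state.

Then come the energies. For these, unless the sentence names something else, read every energy as electronic energy at ωB97M-V/def2-TZVP on geometries from B3LYP-D3(BJ)/def2-SVP in the gas phase and every barrier as measured from the separated molecules. Deforming the partners into their saddle-point shapes carries a price: the electronic distortion energy of partner A at B3LYP-D3(BJ)/def2-SVP in the gas phase, 7.6 kcal/mol, is larger than that of partner B, 5.7 kcal/mol. Against this price stands an electronic interaction energy of -14.4 kcal/mol between the two distorted partners at the transition state at B3LYP-D3(BJ)/def2-SVP in the gas phase. The complete step, from the separate partners to the ring, has a reaction energy of -119.4 kcal/mol at ωB97M-V/def2-TZVP//B3LYP-D3(BJ)/def2-SVP in the gas phase, in electronic energy, between the separate, relaxed molecules of the two sides.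

The last question is the height of the climb to the saddle point. One computed value is a 3.8 kcal/mol barrier at B3LYP/6-31G(d)//B3LYP-D3(BJ)/def2-SVP in the gas phase, in electronic energy, above the separated molecules. The second computed value is a 2.3 kcal/mol barrier at ωB97M-V/def2-TZVP//B3LYP-D3(BJ)/def2-SVP in the gas phase, in electronic energy, above the separated molecules. The blind forecast of 9.5 kcal/mol for the barrier in electronic energy above the separated molecules at ωB97M-V/def2-TZVP//B3LYP-D3(BJ)/def2-SVP in the gas phase was 7.2 kcal/mol too high.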